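Two bonds have to form in `[CH:4]#[N+:7][NH-:5].COc1cccc(C[C:2]#[CH:9])c1>>COc1cccc(C[c:2]2[nH:5][n:7][cH:4][cH:9]2)c1`: C4-C9 and N5-C2. No bond has to break outright: C4-N7 and C9-C2, both drawn triple on the left, stay joined in the ring on the right. That ring has five atoms, C2, N5, N7, C4 and C9, and C2 keeps the methylene link to the methoxy-bearing benzene ring.

As drawn, from left to right, this step is a 1,3-dipolar cycloaddition of a nitrile imine to an alkyne.

Which structures carry the energies here? The saddle point and the minima on both sides were optimised at B3LYP-D3(BJ)/def2-SVP in the gas phase. At the saddle point the reacting atoms form a ring of five atoms. Every other level in this account is a single point on those geometries.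

How high is the barrier at the level of the geometry itself? What follows is electronic energy at B3LYP-D3(BJ)/def2-SVP in the gas phase, with each barrier counted from the separated molecules, wherever nothing else is named. The step has a barrier of 4.2 kcal/mol above the separated molecules, in electronic energy at B3LYP-D3(BJ)/def2-SVP in the gas phase.

What do the single points give for this same saddle point? The first of them comes out with a barrier of 9.3 kcal/mol above the separated molecules, in electronic energy at B3LYP/6-31G(d)//B3LYP-D3(BJ)/def2-SVP in the gas phase. The second has a barrier of 2.8 kcal/mol above the separated molecules, in electronic energy at B3LYP-D3(BJ)/6-31G(d)//B3LYP-D3(BJ)/def2-SVP in the gas phase. For the third, the calculation arrives at a barrier of 3.7 kcal/mol above the separated molecules, in electronic energy at PBE0-D3(BJ)/def2-SVP//B3LYP-D3(BJ)/def2-SVP in the gas phase. The fourth brings a barrier of 5.7 kcal/mol above the separated molecules, in electronic energy at M06-2X/6-31G(d)//B3LYP-D3(BJ)/def2-SVP in the gas phase. The fifth closes the series with a barrier of 7.0 kcal/mol above the separated molecules, in electronic energy at M06-2X/6-311+G(d,p)//B3LYP-D3(BJ)/def2-SVP in the gas phase.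

What separates the two ends of the step, the starting molecules and the finished ring? The optimisation's own level yields a -111.6 kcal/mol reaction energy between the separate, relaxed molecules of the two sides, in electronic energy at B3LYP-D3(BJ)/def2-SVP in the gas phase. The first single point has a -107.2 kcal/mol reaction energy between the separate, relaxed molecules of the two sides, in electronic energy at B3LYP/6-31G(d)//B3LYP-D3(BJ)/def2-SVP in the gas phase. The second stands at a -112.6 kcal/mol reaction energy between the separate, relaxed molecules of the two sides, in electronic energy at B3LYP-D3(BJ)/6-31G(d)//B3LYP-D3(BJ)/def2-SVP in the gas phase. The third comes to a -122.7 kcal/mol reaction energy between the separate, relaxed molecules of the two sides, in electronic energy at PBE0-D3(BJ)/def2-SVP//B3LYP-D3(BJ)/def2-SVP in the gas phase. The fourth brings a -117.7 kcal/mol reaction energy between the separate, relaxed molecules of the two sides, in electronic energy at M06-2X/6-31G(d)//B3LYP-D3(BJ)/def2-SVP in the gas phase. The fifth ends on a -111.7 kcal/mol reaction energy between the separate, relaxed molecules of the two sides, in electronic energy at M06-2X/6-311+G(d,p)//B3LYP-D3(BJ)/def2-SVP in the gas phase.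

How far, and which way, does each barrier lie from the one at the geometry's own level? Take the single points in the same order. For the first, set against B3LYP-D3(BJ)/def2-SVP, B3LYP/6-31G(d)//B3LYP-D3(BJ)/def2-SVP raises the barrier, counted from the separated molecules, by 5.1 kcal/mol; both barriers are in electronic energy in the gas phase. For the second, set against B3LYP-D3(BJ)/def2-SVP, B3LYP-D3(BJ)/6-31G(d)//B3LYP-D3(BJ)/def2-SVP lowers the barrier, counted from the separated molecules, by 1.4 kcal/mol; both barriers are in electronic energy in the gas phase. For the third, set against B3LYP-D3(BJ)/def2-SVP, PBE0-D3(BJ)/def2-SVP//B3LYP-D3(BJ)/def2-SVP moves the barrier, counted from the separated molecules, by 0.5 kcal/mol: the two values count as about the same; both barriers are in electronic energy in the gas phase. For the fourth, set against B3LYP-D3(BJ)/def2-SVP, M06-2X/6-31G(d)//B3LYP-D3(BJ)/def2-SVP raises the barrier, counted from the separated molecules, by 1.5 kcal/mol; both barriers are in electronic energy in the gas phase. For the fifth, set against B3LYP-D3(BJ)/def2-SVP, M06-2X/6-311+G(d,p)//B3LYP-D3(BJ)/def2-SVP raises the barrier, counted from the separated molecules, by 2.8 kcal/mol; both barriers are in electronic energy in the gas phase.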